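I start with what is drawn. The first partner is `Br[c:5]1[cH:7][cH:9][cH:1]o1`, a five-membered ring with one oxygen. C5 carries the bromine and sits next to the ring oxygen. C1 sits on the other side of that oxygen and carries a hydrogen. C9 and C7 link the two ends. The second partner is `C=C[CH:4]=[O:3]`. Its carbonyl group is C4 and O3, and a vinyl group hangs on C4.

Now the bonds. C1-C4 forms. C5-O3 forms. C9-C7 rises to a double bond. C1-C9 drops to a single bond. C7-C5 drops to a single bond. C4-O3 drops to a single bond. The reacting atoms make a ring of six at the saddle point, and the approach is exo. The product is `C=C[C@@H:4]1[O:3][C@@:5]2(Br)[CH:7]=[CH:9][C@@H:1]1O2`, where C5 is joined to two oxygens and the bromine.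

How high is the climb? The forecaster reasoned that a carbonyl group is a poor partner for this ring. It reasoned that the strong carbon-oxygen pi bond must be given up while the ring gives up its delocalisation. The new sigma bonds were expected to repay that cost only in part. The forecaster concluded that the barrier would be high, and that the reaction energy would lie close to zero on the releasing side.

I need a convention before any number: what follows is electronic energy at ωB97M-V/def2-TZVP on geometries from B3LYP-D3(BJ)/def2-SVP in the gas phase wherever nothing else is named, with each barrier counted from the separated molecules. For this saddle point the calculation gives a barrier of 26.2 kcal/mol in electronic energy above the separated molecules at ωB97M-V/def2-TZVP//B3LYP-D3(BJ)/def2-SVP in the gas phase. On the height: the blind forecast of 30.0 kcal/mol for the barrier in electronic energy above the separated molecules at ωB97M-V/def2-TZVP//B3LYP-D3(BJ)/def2-SVP in the gas phase was 3.8 kcal/mol too high. Across the two sides I get a reaction energy of 2.6 kcal/mol in electronic energy between the separate, relaxed molecules of the two sides at ωB97M-V/def2-TZVP//B3LYP-D3(BJ)/def2-SVP in the gas phase. The blind forecast of -4.0 kcal/mol for the reaction energy in electronic energy between the separate, relaxed molecules of the two sides at ωB97M-V/def2-TZVP//B3LYP-D3(BJ)/def2-SVP in the gas phase was 6.6 kcal/mol too low.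

Next, the starting point of the count. The two partners form a complex, and from there the same saddle point has a barrier of 29.4 kcal/mol in electronic energy above the complex of the two partners at ωB97M-V/def2-TZVP//B3LYP-D3(BJ)/def2-SVP in the gas phase. At the geometry's own level, counted from the complex of the two partners the barrier in electronic energy at B3LYP-D3(BJ)/def2-SVP in the gas phase is 4.7 kcal/mol higher than counted from the separated molecules. One caution: in a basis of this size each partner borrows the other's basis functions once the two are close, which lowers the complex and the transition state by a few kcal/mol against the separated molecules (basis-set superposition).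

Now I keep the geometries and change the level. Side by side, with the saddle point and the minima on both sides kept as optimised at B3LYP-D3(BJ)/def2-SVP, the barrier in electronic energy above the separated molecules in the gas phase comes to 26.0 kcal/mol at B3LYP-D3(BJ)/def2-SVP, 30.9 kcal/mol at B3LYP/6-31G(d), 24.4 kcal/mol at M06-2X/6-31G(d), 23.7 kcal/mol at PBE0-D3(BJ)/def2-TZVP and 26.2 kcal/mol at ωB97M-V/def2-TZVP. I take the shifts one at a time. One way, set against B3LYP-D3(BJ)/def2-SVP, B3LYP/6-31G(d)//B3LYP-D3(BJ)/def2-SVP raises the barrier, counted from the separated molecules, by 5.0 kcal/mol, both in electronic energy in the gas phase. The other way, set against B3LYP-D3(BJ)/def2-SVP, M06-2X/6-31G(d)//B3LYP-D3(BJ)/def2-SVP lowers the barrier, counted from the separated molecules, by 1.5 kcal/mol, both in electronic energy in the gas phase. Then the third: set against B3LYP-D3(BJ)/def2-SVP, PBE0-D3(BJ)/def2-TZVP//B3LYP-D3(BJ)/def2-SVP lowers the barrier, counted from the separated molecules, by 2.3 kcal/mol, both in electronic energy in the gas phase.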